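I start with what is drawn. One partner is the azide `N#CC[N:7]=[N+:4]=[N-:8]`. N7 carries a methylene group, and that methylene carries a cyano group. N4 sits in the middle with the formal positive charge. N8 is the terminal nitrogen with the formal negative charge.

The other partner is the alkyne `COB(OC)[C:2]#[CH:6]`. C2 is bonded to boron, and the boron holds two methoxy groups. C6 is the terminal carbon and has only a hydrogen.

Now the product, `COB(OC)[c:2]1[n:7](CC#N)[n:4][n:8][cH:6]1`. It holds a five-membered ring. I read off the connections. N7-C2 forms. N8-C6 forms. So the substituted nitrogen ends up next to the boron-bearing carbon, and the terminal nitrogen joins the terminal carbon. C2-C6, drawn as a triple bond in the alkyne, is a ring bond in the product. Nothing is drawn as breaking outright. I commit to that picture: one step, two new bonds, one ring.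

Next I need a frame for the energies. For everything below, the level is B3LYP-D3(BJ)/def2-SVP in the gas phase and the energies are given in electronic energy, unless something else is named; a barrier is counted from the complex of the two partners. The saddle point and the minima on both sides were optimised there; every other level is a single point on those structures.

What is open? How high is the barrier at the geometry's own level? What does each of the other levels make of it? By how much does each differ from the first?

I begin at home, where the step has a barrier of 16.5 kcal/mol in electronic energy above the complex of the two partners at B3LYP-D3(BJ)/def2-SVP in the gas phase. I keep that functional and swap the basis set, which yields a barrier of 14.9 kcal/mol in electronic energy above the complex of the two partners at B3LYP-D3(BJ)/6-31G(d)//B3LYP-D3(BJ)/def2-SVP in the gas phase. Then a new name, and the calculation finds a barrier of 20.6 kcal/mol in electronic energy above the complex of the two partners at M06-2X/6-31G(d)//B3LYP-D3(BJ)/def2-SVP in the gas phase. With the bigger basis beside it comes a barrier of 22.9 kcal/mol in electronic energy above the complex of the two partners at M06-2X/6-311+G(d,p)//B3LYP-D3(BJ)/def2-SVP in the gas phase. The remaining level returns a barrier of 20.0 kcal/mol in electronic energy above the complex of the two partners at ωB97X-D/def2-SVP//B3LYP-D3(BJ)/def2-SVP in the gas phase.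

Now the shifts, in the same order. Going from B3LYP-D3(BJ)/def2-SVP to B3LYP-D3(BJ)/6-31G(d)//B3LYP-D3(BJ)/def2-SVP, in electronic energy in the gas phase, lowers the barrier, counted from the complex of the two partners, by 1.6 kcal/mol. Going from B3LYP-D3(BJ)/def2-SVP to M06-2X/6-31G(d)//B3LYP-D3(BJ)/def2-SVP, in electronic energy in the gas phase, raises the barrier, counted from the complex of the two partners, by 4.2 kcal/mol. Going from B3LYP-D3(BJ)/def2-SVP to M06-2X/6-311+G(d,p)//B3LYP-D3(BJ)/def2-SVP, in electronic energy in the gas phase, raises the barrier, counted from the complex of the two partners, by 6.4 kcal/mol. Going from B3LYP-D3(BJ)/def2-SVP to ωB97X-D/def2-SVP//B3LYP-D3(BJ)/def2-SVP, in electronic energy in the gas phase, raises the barrier, counted from the complex of the two partners, by 3.6 kcal/mol.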